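Look at the two molecules as drawn before anything else. In `O=[N+]([O-])c1ccc([N:2]=[N+:1]=[N-:8])cc1` the three nitrogens run N2, N1, N8: N2 carries the benzene ring with its para nitro group, while N1 in the middle and N8 at the terminus carry no group. In `COC(=O)C[C:4]#[CH:3]` a triple bond joins C3 and C4: C3 carries a hydrogen, and C4 carries the methylene group that leads on to the methyl ester.

What can these two molecules do to each other? Each end of the nitrogen chain can bond to one end of the triple bond, and there are two ways to pair them. One pairing is the substituted carbon at terminal nitrogen path, `O=[N+]([O-])c1ccc([N:2]=[N+:1]=[N-:8])cc1.COC(=O)C[C:4]#[CH:3]>>COC(=O)C[c:4]1[n:8][n:1][n:2](-c2ccc([N+](=O)[O-])cc2)[cH:3]1`. Here N2-C3 forms and N8-C4 forms, and C3 stands between the ring-bearing N2 and the ester-bearing C4. The other pairing is the substituted carbon at substituted nitrogen path, `O=[N+]([O-])c1ccc([N:2]=[N+:1]=[N-:8])cc1.COC(=O)C[C:4]#[CH:3]>>COC(=O)C[c:4]1[n:2](-c2ccc([N+](=O)[O-])cc2)[n:1][n:8][cH:3]1`. Here N2-C4 forms and N8-C3 forms, and N2 and C4 end up bonded to each other. Either way you get a five-membered ring of three nitrogens and two carbons.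

Two questions are open. How far have the new bonds come at each transition state? And how high is each barrier from the shared start?

Take the bonds now, and one definition comes with them: charges are IAO charges and bond orders are Wiberg bond orders in the IAO basis, at B3LYP-D3(BJ)/def2-SVP. In the calculation, N2-C3 has made 20% of its change in bond order at the transition state of the substituted carbon at terminal nitrogen path, and N8-C4 has made 24% of its change in bond order. Turn to the rival pairing: N2-C4 has made 20% of its change in bond order at the transition state of the substituted carbon at substituted nitrogen path, and N8-C3 has made 26% of its change in bond order.

Now you need the energies, and this is the convention: unless something else is named, an energy here is an electronic energy at ωB97M-V/def2-TZVP on geometries from B3LYP-D3(BJ)/def2-SVP in the gas phase and a barrier is counted from the separated molecules. Both paths start from the same pair of molecules, and from the substituted carbon at terminal nitrogen path to the substituted carbon at substituted nitrogen path the barrier in electronic energy above the separated molecules at ωB97M-V/def2-TZVP//B3LYP-D3(BJ)/def2-SVP in the gas phase goes down by 1.8 kcal/mol, from 18.8 kcal/mol to 17.0 kcal/mol. The substituted carbon at substituted nitrogen path is favoured over the substituted carbon at terminal nitrogen path, of the paths computed.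

What sets the two transition states apart? Begin with the bonds of the one path: at the transition state of the substituted carbon at terminal nitrogen path, N8-C4 and N2-C3 are about equally far along. And where do the saddle points stand along the way? The transition state is early in both paths.

Which charges do the reacting atoms carry? At the nitrogen ends you find -0.18 e on N2 at the transition state of the substituted carbon at terminal nitrogen path and -0.13 e on N8. The carbon ends of that saddle point carry -0.15 e on C3 and -0.02 e on C4. The rival saddle point has -0.20 e on N2 at the transition state of the substituted carbon at substituted nitrogen path and -0.11 e on N8. Its carbon ends carry -0.20 e on C3 and 0.01 e on C4.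

And how do the two products compare? The reaction energy in electronic energy between the separate, relaxed molecules of the two sides at ωB97M-V/def2-TZVP//B3LYP-D3(BJ)/def2-SVP in the gas phase on the substituted carbon at terminal nitrogen path, -74.0 kcal/mol, is lower than that on the substituted carbon at substituted nitrogen path, -71.9 kcal/mol.

Finally, take the level that supplied the geometries: the barrier in electronic energy above the separated molecules at B3LYP-D3(BJ)/def2-SVP in the gas phase on the substituted carbon at substituted nitrogen path, 9.8 kcal/mol, is lower than that on the substituted carbon at terminal nitrogen path, 12.7 kcal/mol.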